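Bonds first, for this step: `Cc1ccc(C[S@+]([O-])c2nc3c([C:5](C)=[O:3])scc3[nH]2)nc1.[RuH2:1]<-1<-2(<-[C-]#[O+])<-[P](CC[NH:6]1CC[P]2(C)C)(C)C>>Cc1ccc(C[S@+]([O-])c2nc3c([C@@H:5](C)[O-:3])scc3[nH]2)nc1.[RuH+:1]<-1<-2(<-[C-]#[O+])<-[P](CC[NH:6]1CC[P]2(C)C)(C)C`. As the drawing has it, C5-H1 forms, and Ru1-H1 breaks. What happens here is the shift of a hydride from a pincer complex of ruthenium to a carbonyl group, as far as the ion pair. The hydrogens to track are H1 and H6, and they need separate bookkeeping. The coordinates and energies were obtained with a neural network potential, OrbMol v2.

What sits on the metal? The ligands of Ru1 at the start include carbon monoxide and an amine pincer with two dimethylphosphino arms. N6 is the amine nitrogen, bonded to Ru1 and carrying H6, and both phosphorus atoms are bonded to Ru1 as well. Ru1 holds H1 and also a hydride with no label, and that second hydride stays on the metal throughout the drawing.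

The partner is a ketone. C5 carries a methyl group and O3, and it hangs on the thiophene ring of a fused thiophene and imidazole core. Beyond the imidazole ring sits a sulfoxide with a methylpyridine group at its end, and that whole stretch stays unchanged in the drawing. In the end form, C5 carries the former H1, O3 is an alkoxide, and Ru1 bears a positive charge.

The drawing leaves some things open. How are the partners placed before the hydride moves? How far along is H1 in the transition structure, and has O3 already met H6 there? Does H1 really part from Ru1 at the end? Does H6 stay with N6?

Take the points in order, beginning before the step. At the start the two drawn molecules make up a single complex. No bond lengths are given for the start and the end, as too few were checked.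

Now the saddle point, with H1 caught between Ru1 and C5. C5-H1 is 1.62 Å at the saddle, and Ru1-H1 stands at 1.76 Å in the transition structure. At the saddle point the angle Ru1-H1-C5 comes to 149°. The carbonyl group comes next: O3-C5 is 1.25 Å at the saddle. On the amine side, O3···H6 stands at 1.76 Å in the transition structure, while N6-H6 is 1.04 Å in the transition state. The angle N6-H6-O3 measures 164° at the saddle. At the saddle point Ru1-N6 reads 2.18 Å.

After the step, the last questions get their answers. At the end H1 still bridges to Ru1, though no bond is drawn. H6 stays on N6, and at the end it holds O3 in an ion pair, and its own move was not followed. OrbMol v2 aims to copy ωB97M-V/def2-TZVPD; a small network trained at that level on similar steps corrected the electronic energies. Now the energy question: what does the hydride shift cost? Values are gas-phase electronic energy, measured from the starting form. The path passes through a saddle point 6.3 kcal/mol above the start. Just one starting arrangement and conformer of the partners was followed. The second minimum sits 1.4 kcal/mol above the first. Zero-point energy is missing from the electronic energies, while a hydrogen moves in this step. Just this step of the cycle was computed.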